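This step, `O=[C:3]1[C@@H]2C[C@@H]2[O:4][CH2:7]1>>O=[CH:3][C@@H]1C[C@@H]1[O+:4]=[CH-:7]`, has a ketone carbon and a methylene carbon side by side at its reacting atoms, with an ether oxygen on the methylene.

Steps of two public data sets, computed anew, with the same pattern of forming, breaking and order-changing bonds between the same elements make up its class.

Now the atoms by label, carefully, because they are easy to mix up. C3 is the ketone carbon: it carries the carbonyl oxygen, with a cyclopropane carbon on one side and C7 on the other. C7 is the methylene carbon, bearing H7 and a second, unnamed hydrogen, and its remaining bond runs to O4. O4 is the ether oxygen, and its other neighbour is the second cyclopropane carbon. The reactant is a neutral bicycle: a five-membered ring holding one oxygen, fused to a cyclopropane along a shared carbon-carbon bond. No atom in it has a formal charge.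

Four bonds change. H7 leaves C7 for C3: C7-H7 breaks and C3-H7 forms. C3-C7 breaks in the same step, and that opens the five-membered ring. C7-O4 rises to a double bond. At the saddle point C3, C7 and H7 form a ring of three atoms, and C7-O4 lies outside it. The three cyclopropane carbons keep all their ring bonds.

The product, `[CH-:7]=[O+:4][C@H]1C[C@H]1[CH:3]=O`, is a cyclopropane with substituents on two ring carbons. One is a new aldehyde group, where C3 now bears the former H7. On the other ring carbon, O4 now has a formal positive charge and a double bond to C7, and C7 has a formal negative charge and one hydrogen.

Geometries from B3LYP-D3(BJ)/def2-SVP; on them electronic energies in the gas phase, barriers from the minimum at the reactant end of the path.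

+0.1 kcal/mol: by so much this step's barrier moves from B3LYP/def2-SVP, 75.9 kcal/mol, to B3LYP-D3(BJ)/def2-SVP, 76.0 kcal/mol.

That move has a median of -0.3 kcal/mol in its class (223 steps computed alike) and runs from -0.6 kcal/mol to +0.2 kcal/mol in eight of ten: this step lies inside that span.

The class's median move, -0.3 kcal/mol, is small: what counts on a next step of this class computed alike is the allowance: the barrier at B3LYP/def2-SVP with the median added came within 0.5 kcal/mol of the barrier at B3LYP-D3(BJ)/def2-SVP in eight of ten or more of these steps.

This step's own sum, 75.6 kcal/mol, misses its barrier at B3LYP-D3(BJ)/def2-SVP by 0.4 kcal/mol: within the allowance; without the median added the miss is 0.1 kcal/mol; this step is one of the 223 steps counted.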